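`C=C[N:6]=[N+:7]=[N-:3].COB(OC)[C:2]#[CH:4]`

Let us draw the ring on the board: N6, N7, N3, C2, C4, the five atoms in which everything in this step happens. Three of them come from the vinyl azide `C=CN=[N+]=[N-]`, written with labels as `C=C[N:6]=[N+:7]=[N-:3]`. N6 carries the vinyl group, N7 is the middle nitrogen with the formal positive charge, and N3 is the terminal nitrogen with the formal negative charge. The other two atoms come from the alkyne `C#CB(OC)OC`, with labels `COB(OC)[C:2]#[CH:4]`. C2 bears the boron with its two methoxy groups, and C4 is the terminal carbon with its hydrogen.

The product is the triazole `C=Cn1cc(B(OC)OC)nn1`, and the whole step is `C=C[N:6]=[N+:7]=[N-:3].COB(OC)[C:2]#[CH:4]>>C=C[n:6]1[n:7][n:3][c:2](B(OC)OC)[cH:4]1`. Reading the two sides against each other, we see what has to happen. N6-C4 forms. N3-C2 forms. That closes the five-membered ring, with the vinyl nitrogen next to the carbon that bears hydrogen and the boron group on the carbon next to N3. Within the alkyne, the triple bond C4-C2 is drawn in the product as a ring bond of the triazole.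

What do we want to know as we walk along the path? Where does the transition state lie between the two ends? How far have the two new bonds come there, and does one of them stand apart from the other? How high is the climb? And where do the atoms stand at the product end?

Two conventions go up in the corner of the board. For the bonds, bond orders are Wiberg bond orders in the IAO basis. For the energies, barriers are counted from the complex of the two partners; unless something else is named they are given in electronic energy, in the gas phase, at B3LYP-D3(BJ)/def2-SVP.

We begin with the top of the profile, and the things to look at there are the two gaps across the ring, from N6 to C4 and from N3 to C2. In the calculation, 35% into the stretch of the path in which the bonds change, the electronic energy at B3LYP-D3(BJ)/def2-SVP in the gas phase stands at 18.3 kcal/mol above the complex of the two partners; N6-C4 is 2.09 Å long (bond order 0.32), N3-C2 is 2.26 Å long (0.28). As for its place on the way, judged by how far the bond changes have come, the transition state is early. On the comparison of the two new bonds, at the transition state, N6-C4 and N3-C2 are about equally far along. Do the changes come in separate episodes or not? Here along the path the bonds change in one stage.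

Now the height itself. The geometry's own level yields a barrier of 18.3 kcal/mol in electronic energy above the complex of the two partners at B3LYP-D3(BJ)/def2-SVP in the gas phase. A single-point energy on the same geometries comes out as a barrier of 22.8 kcal/mol in electronic energy above the complex of the two partners at ωB97M-V/def2-TZVP//B3LYP-D3(BJ)/def2-SVP in the gas phase.

What remains is the product end of the path. We keep our eyes on the same two contacts, now as edges of the ring, and on the energy that goes with them. Close to the end, 97% into the stretch of the path in which the bonds change, the electronic energy at B3LYP-D3(BJ)/def2-SVP in the gas phase stands at 43.4 kcal/mol below the complex of the two partners; N6-C4 is 1.44 Å long (bond order 1.16), N3-C2 is 1.46 Å long (1.19).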